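Trust nothing that cannot be checked, so start with the drawing. The reaction as drawn is `F[C:1]F.O=C1OCC[C:8]1=[CH2:2]>>O=C1OCC[C@:8]12[C:1](F)(F)[CH2:2]2`. On the left stands a lone carbon, C1, and the two fluorine atoms are the only groups it carries. Beside it stands the alkene. Its C2 is a methylene end with two hydrogens and nothing else. Its C8 carries no hydrogen and has two ring bonds: one to the carbonyl carbon of the ester group, one to a ring methylene. The ring itself has five atoms, and its oxygen sits between the carbonyl carbon and a methylene.

What must change can be read from the two sides of the arrow. C1-C2 forms and C1-C8 forms, so C1 is bonded to both C2 and C8 on the right and a ring closes there. C2-C8 drops to a single bond. The fluorine atoms stay on C1, and the ester group stays next to C8, which now belongs to both rings. Nothing on the right is new in its atoms: the same carbons, the same fluorines, joined differently. As drawn, from left to right, this step is an addition of a singlet carbene to an alkene (cyclopropanation).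

A name is no number. The terms of each number come next. Unless something else is named, an energy here is an electronic energy at B3LYP-D3(BJ)/def2-SVP in the gas phase and a barrier is counted from the complex of the two partners. Also, bond orders are Wiberg bond orders in the IAO basis.

The atoms to watch are C1, C2 and C8. How far from C2 and from C8 does C1 stand at the first point on the path worth checking? 3% of the way along the stretch of the path in which the bonds change, the electronic energy at B3LYP-D3(BJ)/def2-SVP in the gas phase lies 0.9 kcal/mol above the complex of the two partners; C1-C2 measures 2.56 Å (bond order 0.10), C1-C8 measures 2.92 Å (0.07).

The two bonds under scrutiny are C1-C2 and C1-C8. Where does the transition state lie? The transition state lies at 32% of the stretch of the path in which the bonds change. How high does that transition state stand? The calculation arrives at a 3.0 kcal/mol barrier at B3LYP-D3(BJ)/def2-SVP in the gas phase, in electronic energy, above the complex of the two partners. Beside it stands an 8.6 kcal/mol barrier at ωB97M-V/def2-TZVP//B3LYP-D3(BJ)/def2-SVP in the gas phase, in electronic energy, above the complex of the two partners. How far have C1-C2 and C1-C8 come there, taken as a pair? The two forming bonds have made 31% of their change in bond order at the transition state, on average: by that measure (under 40% early, over 60% late) it is early; where it lies on the way, in per cent of the stretch, is another measure. Along the path the bonds change in one stage.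

And on the other side of the transition state, what do C1-C2 and C1-C8 measure? 98% of the way along the stretch of the path in which the bonds change, the electronic energy at B3LYP-D3(BJ)/def2-SVP in the gas phase lies 37.7 kcal/mol below the complex of the two partners; C1-C2 measures 1.46 Å (bond order 1.01), C1-C8 measures 1.74 Å (0.77). From the point at 98% of that stretch the energy has 13.3 kcal/mol yet to fall to the minimum at the product end of the path. For the whole step the calculation gives a reaction energy of -51.0 kcal/mol at B3LYP-D3(BJ)/def2-SVP in the gas phase, in electronic energy, between the minima at the two ends of the path.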